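`O=c1o[cH:1][c:3](-c2ccccc2)[cH:9][cH:7]1.[CH:6]#[CH:4]>>O=C1O[C@H:1]2[C:3](c3ccccc3)=[CH:9][C@@H:7]1[CH:6]=[CH:4]2`

`O=c1o[cH:1][c:3](-c2ccccc2)[cH:9][cH:7]1.OC[C:4]#[CH:6]>>O=C1O[C@@H:1]2[C:3](c3ccccc3)=[CH:9][C@H:7]1[CH:6]=[C:4]2CO`

The pair shown is made of two reactions of a single class: from left to right as drawn, a Diels-Alder reaction of a 2-pyrone with an alkyne each time.

The single change between the two reactions is the group on C4: a hydrogen atom in the hydrogen member, a hydroxymethyl group in the hydroxymethyl member. On the left-hand side of each reaction stand two molecules: a pyrone with a phenyl group on C3, and an alkyne whose triple bond joins C6 and C4. The six atoms of the pyrone ring are the ring oxygen, the carbonyl carbon, C1, C3, C9 and C7. The right-hand side of each reaction is one molecule, a bridged bicycle. It has two bonds that the left-hand side lacks: C7-C6 forms and C1-C4 forms. No bond breaks in either reaction. C7-C9 drops to a single bond, C3-C1 drops to a single bond, and C9-C3 rises to a double bond. C6-C4 is a triple bond on the left-hand side and a double bond on the right-hand side. C1 and C7 are the bridgeheads, linked by three bridges of two atoms each: C3 and C9, C6 and C4, and the ring oxygen with the carbonyl carbon. The hydroxymethyl group stands on C4 on both sides, directly on an atom whose bonds change: C4 is an end of C6-C4 and, on the right-hand side, of C1-C4.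

Either member's reaction energy is a difference between the separate, relaxed molecules of the two sides: right-hand side less left-hand side; a difference of 1.0 kcal/mol or less is too close to call; above that, the lower reaction energy is the more negative or less positive one; the reaction energies compared are electronic ones, from the single level B3LYP-D3(BJ)/def2-SVP; the structures of reactants and products were optimised once, in the gas phase, and both media use them. In the gas phase the reaction energy of the hydrogen member is -40.3 kcal/mol and that of the hydroxymethyl member -42.5 kcal/mol; the difference comes to 2.2 kcal/mol, and the lower value belongs to the hydroxymethyl member. The hydrogen member's reaction energy in a conductor-like polarizable continuum model of acetonitrile amounts to -38.2 kcal/mol, the hydroxymethyl member's to -40.3 kcal/mol; the difference comes to 2.1 kcal/mol, and the lower value belongs to the hydroxymethyl member. Subtracting the hydrogen member's reaction energy from the hydroxymethyl member's gives the energy of a formal exchange: the hydroxymethyl member's reaction forwards, the hydrogen member's backwards. Between the gas phase and the conductor-like model of acetonitrile the shifts in reaction energy are +2.1 kcal/mol for the hydrogen member, +2.2 kcal/mol for the hydroxymethyl member; the difference between the two changes by 0.1 kcal/mol, from -2.2 kcal/mol to -2.1 kcal/mol. For this class the count runs over 533 pairs, which draw on 315 reactions: the median shift of a reaction energy is 2.0 kcal/mol in size, the median change of a difference 0.5 kcal/mol; eight in ten differences change by 0.9 kcal/mol or less; 414 pairs can be ranked in the gas phase, and in the conductor-like model of acetonitrile the ranking is unchanged in 383, reversed in none and lost, as too close, in 31; this pair is part of that count. On a further pair from this class, carry the difference in the gas phase over unchanged; eight times out of ten the difference in the conductor-like model of acetonitrile lies within 0.9 kcal/mol of that; in 383 of the 414 ranked pairs the lower member stays the same; one reaction energy alone shifts by 2.0 kcal/mol in the median, at least double the 0.5 kcal/mol of a difference; the accuracy of the continuum model is not what these counts test. The rule, applied to this pair, misses by 0.1 kcal/mol, within the 0.9 kcal/mol allowed; in the gas phase as in the conductor-like model of acetonitrile, the lower reaction energy belongs to the hydroxymethyl member.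

How often such an estimate holds was counted on some computed cases of the class; for further cases it may hold less often.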